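`CC(=O)[CH:2]=[N+:1]=[N-:3].O=S(=O)(c1ccc(Cl)cc1)[C:6]#[N:5]>>CC(=O)[C@@H:2]1[N:1]=[N:3][N:5]=[C:6]1S(=O)(=O)c1ccc(Cl)cc1`

`C[CH:2]=[N+:1]=[N-:3].O=S(=O)(c1ccc(Cl)cc1)[C:6]#[N:5]>>C[C@@H:2]1[N:1]=[N:3][N:5]=[C:6]1S(=O)(=O)c1ccc(Cl)cc1`

The two reactions shown share their class: either one, taken from left to right as drawn, is a 1,3-dipolar cycloaddition of a diazo compound to a cyano group.

One group is changed between the two reactions: the acetyl member carries an acetyl group on C2 where the methyl member carries a methyl group. On the left-hand side of each reaction stand two molecules. One is the diazo compound, a chain of C2, N1 and N3 with a formal positive charge on N1 and a formal negative charge on N3; C2 bears one hydrogen and the changed group. The other, the same molecule in the acetyl member and in the methyl member, is a sulfonyl cyanide: a cyano group, C6 triple-bonded to N5, with C6 joined to the sulfur of a para-chlorophenyl sulfonyl group. On the right-hand side of each reaction stands one molecule, a five-membered ring of C2, N1, N3, N5 and C6. Two bonds are new, C2-C6 and N3-N5, and no link between two atoms is gone. C2-N1 drops to a single bond. C6-N5 is a triple bond on the left-hand side and a double bond on the right-hand side. The formal charges on N1 and N3 are gone. The changed group stands directly on C2, an atom whose bonds change, on both sides. In the acetyl member its carbonyl carbon is the atom bonded to C2; in the methyl member its one carbon is. On the right-hand side, C2 is the ring carbon between N1 and C6.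

Reaction energies are ranked with their signs, the more negative being the lower, and not ranked at 1.0 kcal/mol or less apart; right-hand side less left-hand side, taken between the separate, relaxed molecules of the two sides: that is either member's reaction energy; only the kind of energy changes; level and medium stay B3LYP-D3(BJ)/def2-SVP and the gas phase; the structures of reactants and products were optimised once, at B3LYP-D3(BJ)/def2-SVP, and their harmonic frequencies come from that level too; each free energy is that of ideal gases at 1 atm and 298.15 K; where two molecules become one, the free motion of two is traded for vibration in one, and the entropy so lost puts the reaction energy in free energy above the electronic one. For the reaction energy in electronic energy the calculation returns -13.3 kcal/mol for the acetyl member and -25.9 kcal/mol for the methyl member: a difference of 12.6 kcal/mol, and the methyl member lies lower. The acetyl member's reaction energy in free energy amounts to 3.9 kcal/mol, the methyl member's to -8.4 kcal/mol: a difference of 12.3 kcal/mol, and the methyl member lies lower. On paper, the methyl member's reaction forwards and the acetyl member's backwards add up to an exchange, whose energy is the methyl member's reaction energy less the acetyl member's. The step from electronic energy to free energy changes the reaction energy of the acetyl member by +17.2 kcal/mol and that of the methyl member by +17.5 kcal/mol; the difference reads -12.6 kcal/mol in electronic energy and -12.3 kcal/mol in free energy and so changes by 0.3 kcal/mol. From 40 reactions of this class 50 pairs were formed and counted: this change of the kind of energy shifts a reaction energy by 17.0 kcal/mol and the difference within a pair by 0.5 kcal/mol, median sizes; in eight pairs out of ten the difference changes by at most 1.3 kcal/mol; ranking is possible in electronic energy for 41 pairs: in free energy the ranking comes out the same in 31, opposite in none, too close to call in 10; the pairs counted for the class include this pair. On a further pair from this class, the difference in electronic energy is kept as the estimate in free energy, with 1.3 kcal/mol either way covering eight cases out of ten; in 31 of the 41 ranked pairs the lower member stays the same; a difference changes by 0.5 kcal/mol in the median, a reaction energy on its own shifts by 17.0 kcal/mol: at least twice as much; the counts compare one setting with the other and give no verdict on the harmonic treatment. In this pair the difference changes by 0.3 kcal/mol, within the rule's 1.3 kcal/mol; the methyl member stays the lower member, in electronic energy and in free energy.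

How often such an estimate holds was counted on some computed cases of the class; for further cases it may hold less often.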